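Take the step as drawn, `COc1cccc([C:3]2=[CH:2][CH:4]=[CH:7][C@H:9]2[SiH3:5])c1>>COc1cccc([C:3]2=[CH:9][C@H:7]([SiH3:5])[CH:4]=[CH:2]2)c1`, and look at which groups sit on or next to the reacting atoms. C9 bears a silyl group and a hydrogen. C3, its neighbour in the ring, bears an aryl ring with a methoxy group meta to the point of attachment. C2, C4 and C7 each bear one hydrogen. As drawn, from left to right, this step is a [1,5]-sigmatropic shift of a silyl group around a cyclopentadiene ring.

What is the reactant, then? It is a cyclopentadiene with five carbon atoms in its ring. Where are the double bonds? You find them at C3-C2 and C4-C7, and those four carbons make up the diene. C9 is the one saturated carbon of the ring, bonded to C3 on one side and to C7 on the other. Its silyl group has Si5 at its centre, and that silicon carries three hydrogens.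

Which bonds change? Si5-C9 breaks and Si5-C7 forms, so the silyl group passes from C9 to its ring neighbour C7. And the carbon framework? C9-C3 rises to a double bond, and C4-C2 rises to a double bond. C7-C4 drops to a single bond, and C2-C3 drops to a single bond. The ring keeps its five carbons, joined in the same sequence.

What is new in the product? C7 is now the saturated carbon, bearing the silyl group and a hydrogen, and C9 bears one hydrogen as a member of the new diene, whose double bonds are C9-C3 and C4-C2.

The geometries come from B3LYP-D3(BJ)/def2-SVP; the barriers, electronic energies in the gas phase, count from the reactant at its lowest located minimum. From M06-2X/def2-TZVP to ωB97M-V/def2-TZVP this step's barrier goes from 11.8 kcal/mol to 12.7 kcal/mol: by +0.9 kcal/mol. Among the 212 steps of its class computed alike the median move is +1.0 kcal/mol; between +0.7 kcal/mol and +1.1 kcal/mol lie eight of ten: this step lies inside that span. Add the class's median to a barrier at M06-2X/def2-TZVP: in eight of ten or more of these steps the sum lay within 0.3 kcal/mol of the barrier at ωB97M-V/def2-TZVP; on a next step of the class allow for as much. For this step too the sum came within the allowance: 12.8 kcal/mol, 0.1 kcal/mol from its barrier at ωB97M-V/def2-TZVP.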